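The question is how high the barrier is, and how the bonds stand at its top, in the step `C/N=[N:3]/[NH:9]/[C:1](N)=N/O>>[H]/[O+]=N/[C:1](=[NH2+])[N:3]([N-]C)[NH-:9]`.

The forecaster pictured C1 passing over the bond between N9 and N3, partly bonded to both nitrogens at once. As drawn, N9 carries one hydrogen and stands between N3 and C1. C1 carries an amino group and is double-bonded to a nitrogen that bears the hydroxyl oxygen, while N3 is double-bonded to the nitrogen with the methyl group. In this step C1-N3 forms and N9-C1 breaks, and N9 and N3 stay joined. The drawn product has four formal charges: a positive oxygen, a positive amino nitrogen, a negative N9 and a negative methylated nitrogen.

The forecaster judged such a migration across a bond between two nitrogens to be costly by nature. The bridged arrangement should be expensive, and the lone pairs on the two nitrogens should repel the approaching carbon. The forecaster argued that C1 has no empty orbital to offer, so the shift would have to borrow from the two pi systems. The product was thought to be strongly disfavoured, with its charges separated and the original conjugation broken. The forecaster reasoned that nothing around the molecule would stabilise those charges, so the product should lie above the reactant. The forecaster concluded that such an uphill step would have a late transition state, close to the product side. C1-N3 was expected to be already short at that point and somewhat shorter than N9-C1. N9-C1 was expected to be stretched past a normal single bond yet still in bonding contact. The bridged arrangement and the climb to the product should both feed into the barrier.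

Now to the calculation. The level is B3LYP-D3(BJ)/def2-SVP in the gas phase and the energies are given in electronic energy, unless something else is named; a barrier is counted from the minimum at the reactant end of the path. The two ends of the path are separated by a reaction energy of 29.8 kcal/mol in electronic energy between the minima at the two ends of the path at B3LYP-D3(BJ)/def2-SVP in the gas phase. One figure for the climb is a barrier of 76.6 kcal/mol in electronic energy above the minimum at the reactant end of the path at M06-2X/def2-TZVP//B3LYP-D3(BJ)/def2-SVP in the gas phase. A second figure is a barrier of 76.5 kcal/mol in electronic energy above the minimum at the reactant end of the path at ωB97M-V/def2-TZVP//B3LYP-D3(BJ)/def2-SVP in the gas phase. The third, which is the one to compare, is a barrier of 75.0 kcal/mol in electronic energy above the minimum at the reactant end of the path at B3LYP-D3(BJ)/def2-SVP in the gas phase. The blind forecast of 54.0 kcal/mol for the barrier in electronic energy above the minimum at the reactant end of the path at B3LYP-D3(BJ)/def2-SVP in the gas phase lies 21.0 kcal/mol under the calculated value.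

Next comes the geometry at the top of the barrier, one bond at a time. The forming bond appears with C1-N3 at 1.55 Å at the transition state. The forecast of 1.78 Å for C1-N3 is 0.23 Å longer than the calculated value. The path ends with C1-N3 at 1.47 Å at the product end of the path. The breaking bond starts with N9-C1 at 1.39 Å at the reactant end of the path and stands with N9-C1 at 1.73 Å at the transition state. The forecast of 1.92 Å for N9-C1 is 0.19 Å longer than the calculated value.

What happens to the electrons on the three reacting atoms, and how far have the bonds come? The bond orders are of Wiberg's kind, in the IAO basis and the charges are IAO charges. The calculation sets N9 with a charge of -0.17 e at the reactant end of the path beside N9 with a charge of -0.35 e at the transition state. The next pair is C1 with a charge of 0.34 e at the reactant end of the path and C1 with a charge of 0.38 e at the transition state. The third pair is N3 with a charge of -0.05 e at the reactant end of the path and N3 with a charge of 0.13 e at the transition state. Along the path the bonds change in one stage. The optimised structure has a C1-N3 bond order of 0.68 at the transition state and an N9-C1 bond order of 0.50. C1-N3 stands at 75% of its change in bond order, and N9-C1 stands at 54% of its change in bond order. At the transition state, N9-C1 is less advanced than C1-N3. On average the two forming and breaking bonds stand at 64% of their change in bond order at the transition state. The blind forecast that the transition state would be late holds: the transition state is late.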